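The reactant `N[c:3]1[nH:7][cH:9][cH:5][c:4]1O` is a five-membered ring made of N7, C3, C4, C5 and C9. C3, next to the ring nitrogen, carries an amino group. Its neighbour C4 carries a hydroxy group. C5 and C9 each bear a hydrogen, and so does N7. In the product `NC12NC1C=C2O` the same atoms are joined differently, and with labels the step is written `N[c:3]1[c:4](O)[cH:5][cH:9][nH:7]1>>N[C:3]12[C:4](O)=[CH:5][CH:9]1[NH:7]2`. The bond C3-C9 forms across the ring. A three-membered ring of C3, N7 and C9 and a four-membered ring of C3, C4, C5 and C9 result, and they share the new bond. The amino group ends up on a bridgehead carbon, while the hydroxy group stays on a carbon of the one double bond that is drawn in the product.

From the structures alone, the forecaster expected a very costly step. It reasoned that the cyclic delocalisation of the flat ring would have to be given up while two small rings are built at once. The forecaster thought that the amino and hydroxy groups would steady the flat reactant by conjugation and that they would give no comparable help to the product. The forecaster judged that neither group would open a polar alternative. Because the product should lie well above the reactant, the forecaster argued that the transition state would look like the product and would come late. With a single bond to be made, it expected one smooth stage through one saddle point.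

Two conventions are needed for following the path: what follows is electronic energy at B3LYP-D3(BJ)/def2-SVP in the gas phase wherever nothing else is named, with each barrier counted from the minimum at the reactant end of the path, and bond orders are Wiberg bond orders in the IAO basis.

The quantity to watch is the distance between C3 and C9, the two ring atoms flanking N7. Where does the energy reach its top, and how close have these two carbons come there? In the calculation, 32% into the stretch of the path in which the bonds change, the electronic energy at B3LYP-D3(BJ)/def2-SVP in the gas phase stands at 94.8 kcal/mol above the minimum at the reactant end of the path; C3-C9 is 2.00 Å long (bond order 0.45). As to the position of the saddle point, the blind forecast that the transition state would be late does not hold: judged by how far the bond changes have come, the transition state is early.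

The height of that top is a barrier in electronic energy above the minimum at the reactant end of the path at B3LYP-D3(BJ)/def2-SVP in the gas phase that comes to 94.8 kcal/mol. A single-point energy on the same geometry gives a barrier in electronic energy above the minimum at the reactant end of the path at ωB97M-V/def2-TZVP//B3LYP-D3(BJ)/def2-SVP in the gas phase that comes to 92.8 kcal/mol. Set against the computed height, the blind forecast of 78.0 kcal/mol for the barrier in electronic energy above the minimum at the reactant end of the path at B3LYP-D3(BJ)/def2-SVP in the gas phase came out 16.8 kcal/mol too low.

Beyond the saddle point the thing to look at is again the C3-C9 contact, now at the product end of the stretch, where the two small rings are closed. There, 99% into the stretch of the path in which the bonds change, the electronic energy at B3LYP-D3(BJ)/def2-SVP in the gas phase stands at 78.8 kcal/mol above the minimum at the reactant end of the path; C3-C9 is 1.53 Å long (bond order 0.88). The blind forecast that the path would run in one stage holds: the path runs in one stage.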